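Seeing `c12[C@H]([N:2](CCC[CH2:1][Br:3])CCC(=O)Nc3cccc(c3)[C@@H](c3c(=O)c4c(oc3O)cccc4)CC)C=Cc1cccc2>>c1c(cccc1[C@H](CC)c1c(O)oc2c(c1=O)cccc2)NC(=O)CC[N+:2]1([CH2:1]CCC1)[C@@H]1C=Cc2c1cccc2.[Br-:3]`, the forecaster reasoned that a neutral molecule would turn into an ion pair. The change drawn is a displacement of bromide by an amine of the same chain, which closes a ring.

What do the drawings show? Br3 stands on C1, the terminal carbon of a four-carbon chain on N2. A further arm on N2 carries an amide group and, beyond it, an enol hydroxyl group. The bond N2-C1 forms and the bond C1-Br3 breaks. The product holds a five-membered ring around a positively charged nitrogen, and bromide stands apart as an anion.

What should the step cost? The forecaster reasoned that charge would separate and that the departing bromide would have nothing to shelter it. That should make the step costly. The forecaster judged bromide a good leaving group and the tertiary amine a fairly strong nucleophile. The forecaster expected the five-membered ring to form cheaply. It thought the tether would cost a little by preventing a linear arrangement of N2, C1 and Br3. The ring substituent on N2 should add a small cost as well. The forecaster reasoned that the amide hydrogen or the enol hydroxyl group might reach the bromide. It judged the benefit modest. From this balance the forecaster inferred one figure for the free energy barrier.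

What should the transition state look like? The forecaster reasoned that bromide could leave only under a strong push from nitrogen. It expected C1-Br3 to be stretched well beyond its normal length, with N2-C1 close to a finished bond.

A neural network potential named OrbMol v2 provided structures and energies. The scale is gas-phase free energy (298 K, 1 atm, Grimme's treatment of low modes), from the path's first minimum, except where stated.

How high is the step? The calculation finds a 24.4 kcal/mol barrier. The blind forecast of 23.0 kcal/mol for the barrier turned out 1.4 kcal/mol too low. The step also carries a 3.4 kcal/mol reaction energy between the minima at either end, with the products still together as an ion pair. The path began from one starting conformer.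

What of the breaking bond? The computed structures set a C1-Br3 distance of 1.96 Å at the start of the path beside C1-Br3 at 2.46 Å in the transition structure. The forecast of 2.50 Å for C1-Br3 was 0.04 Å too long. GFN2-xTB provided the bond orders, of Wiberg's kind. The calculation assigns C1-Br3 with a bond order of 0.59 at the saddle point.

What of the new bond? Here the computed picture has N2-C1 with a bond order of 0.30. The distances complete the question, with N2-C1 of length 1.52 Å at the path's end and an N2-C1 distance of 2.07 Å in the transition state. The guess of 2.05 Å for N2-C1 came out 0.02 Å too short. By both length and bond order, N2-C1 is less far along in the transition state than the nearly finished bond that the forecaster described in words. The potential was built to copy ωB97M-V in def2-TZVPD. The reaction energy is uphill only because nothing solvates the ions in the gas phase: in a polar solvent such a ring closure runs downhill, to the ammonium salt.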